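`COc1ccccc1[C:9]1=[C:7](C(F)(F)F)[CH2:3][O:4][C:6](=O)[CH2:8]1`

All right, let us start with what is drawn. The ring is a six-membered lactone with one carbon-carbon double bond in it. The ortho-methoxyphenyl group sits on C9, the trifluoromethyl group sits on C7, and these two carbons share the ring double bond. C3 is a methylene between C7 and the ring oxygen O4, and C8 is a methylene between C9 and the carbonyl carbon C6. We write the step as `COc1ccccc1[C:9]1=[C:7](C(F)(F)F)[CH2:3][O:4][C:6](=O)[CH2:8]1>>COc1ccccc1[C:9]([C:7](C(F)(F)F)=[CH2:3])=[CH2:8].O=[C:6]=[O:4]`. The step drawn here, read from left to right, is a retro-hetero-Diels-Alder loss of carbon dioxide from a 3,6-dihydro-2-pyranone to a diene.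

Reading across the arrow, two bonds break, C3-O4 and C8-C6. C8-C9 rises to a double bond, C7-C3 rises to a double bond, O4-C6 rises to a double bond, and C9-C7 drops to a single bond.

The forecaster pictured a single pericyclic transition state with both breaking bonds stretching together. It reasoned that this should be demanding, with two strong bonds to stretch before the new pi system and the linear carbon dioxide pay their way. The forecaster thought the trifluoromethyl group would stiffen the transition state slightly. The forecaster expected little conjugative gain from the aryl group on a twisted diene. The forecaster reasoned that the new pi bond and carbon dioxide would slightly outweigh the two broken bonds, even with that twist.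

Now we go to the numbers, and energies are given in electronic energy at ωB97M-V/def2-TZVP//B3LYP-D3(BJ)/def2-SVP in the gas phase, unless something else is named, and a barrier is counted from the reactant at its lowest located minimum. The calculation arrives at a barrier of 45.0 kcal/mol in electronic energy above the reactant at its lowest located minimum at ωB97M-V/def2-TZVP//B3LYP-D3(BJ)/def2-SVP in the gas phase. The blind forecast of 41.0 kcal/mol for the barrier in electronic energy above the reactant at its lowest located minimum at ωB97M-V/def2-TZVP//B3LYP-D3(BJ)/def2-SVP in the gas phase came out 4.0 kcal/mol too low.

We now walk through the kinds of energy. Zero-point motion brings us to a barrier of 42.3 kcal/mol in electronic energy with zero-point energy above the reactant at its lowest located minimum at ωB97M-V/def2-TZVP//B3LYP-D3(BJ)/def2-SVP in the gas phase. The next entry is a barrier of 42.4 kcal/mol in enthalpy above the reactant at its lowest located minimum at ωB97M-V/def2-TZVP//B3LYP-D3(BJ)/def2-SVP in the gas phase.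

The free energy of activation is the free energy of the transition state minus that of the reactant.

For this quantity we write down a barrier of 42.7 kcal/mol in free energy (harmonic, 1 atm) above the reactant at its lowest located minimum at ωB97M-V/def2-TZVP//B3LYP-D3(BJ)/def2-SVP in the gas phase. Grimme's treatment of the low modes brings a barrier of 42.4 kcal/mol in free energy (low modes after Grimme, 1 atm) above the reactant at its lowest located minimum at ωB97M-V/def2-TZVP//B3LYP-D3(BJ)/def2-SVP in the gas phase. For the other standard state, the two entries are a barrier of 42.7 kcal/mol in free energy (harmonic, 1 M) above the reactant at its lowest located minimum at ωB97M-V/def2-TZVP//B3LYP-D3(BJ)/def2-SVP in the gas phase and a barrier of 42.4 kcal/mol in free energy (low modes after Grimme, 1 M) above the reactant at its lowest located minimum at ωB97M-V/def2-TZVP//B3LYP-D3(BJ)/def2-SVP in the gas phase.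

Where does the step lead? The path ends on a 0.3 kcal/mol reaction energy in electronic energy between the minima at the two ends of the path at ωB97M-V/def2-TZVP//B3LYP-D3(BJ)/def2-SVP in the gas phase. We also note a -0.4 kcal/mol reaction energy in electronic energy between the minima at the two ends of the path at B3LYP-D3(BJ)/def2-SVP in the gas phase. We finish on a 2.5 kcal/mol reaction energy in electronic energy between the separate, relaxed molecules of the two sides at ωB97M-V/def2-TZVP//B3LYP-D3(BJ)/def2-SVP in the gas phase. The blind forecast of -3.0 kcal/mol for the reaction energy in electronic energy between the separate, relaxed molecules of the two sides at ωB97M-V/def2-TZVP//B3LYP-D3(BJ)/def2-SVP in the gas phase came out 5.5 kcal/mol too low.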